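Notes to self on this one. At the reactant end of the path, before any bond has started to change, there are two molecules, and the whole change as drawn is `CC[C:1]#[N+:2][CH2-:4].FC(F)(F)[C:8]#[CH:3]>>CC[C:1]1=[N:2][CH2:4][C:8](C(F)(F)F)=[CH:3]1`. The ylide partner is `CC[C:1]#[N+:2][CH2-:4]` and the alkyne partner is `FC(F)(F)[C:8]#[CH:3]`. As drawn, from left to right, this step is a 1,3-dipolar cycloaddition of a nitrile ylide to an alkyne.

Walk the ylide atom by atom. C1 carries an ethyl group and is drawn triple-bonded to N2. N2 carries the formal positive charge and stands between C1 and C4. C4 is a methylene end with the formal negative charge. So the three-atom chain has C1 and C4 as its ends, with N2 in the middle.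

The alkyne offers two carbons. C8 is the internal one and bears the trifluoromethyl group. C3 is the terminal one and bears a single hydrogen. C3-C8 is drawn as a triple bond here.

Now match the ends. Two bonds form. C1-C3 is one new bond, joining the ethyl-bearing carbon to the hydrogen-bearing alkyne carbon. C4-C8 is the other new bond, joining the methylene end to the carbon with the trifluoromethyl group. Nothing is drawn as breaking. In the product, C3-C8 is drawn as a double bond, and the triple bond of the ylide also appears as a double bond, now inside the ring. C4-N2 is drawn single on both sides of the arrow. The formal charges on N2 and C4 are gone in the product, which is neutral as drawn.

The product `CC[C:1]1=[N:2][CH2:4][C:8](C(F)(F)F)=[CH:3]1` has a five-membered ring holding one nitrogen and four carbons. Going round it: C1, N2, C4, C8, C3, and back to C1. C4 stays a methylene, now with N2 and C8 as its ring neighbours. C1 still carries the ethyl group, and C8 still carries the trifluoromethyl group. C3, with its hydrogen, stands between those two substituted carbons.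

Counted from the complex of the two partners, the energies are electronic, at B3LYP-D3(BJ)/def2-SVP in the gas phase; how far a bond has come is measured by the share made of its change in Wiberg bond order from end to end of the path. This step's barrier is 3.8 kcal/mol and its reaction energy -95.6 kcal/mol. The saddle point in numbers: C1-C3 2.51 Å (bond order 0.19) and C4-C8 2.58 Å (bond order 0.15). The 46 steps of its class, computed alike, have a median of 16% for how far the two forming bonds have come at the saddle point, and eight of ten lie between 14% and 20%; here it is 15% on the mean: this step lies at the lower edge of that span. Of these steps the half with a reaction energy of -91.5 kcal/mol or under has its saddle points at a median of 16%, the other half at 17%: in this class the two halves do not part clearly; this step is of the more downhill half. Its class beside two others computed alike, in the order of their median reaction energies; each gives that median and the median of how far the bonds have come at the saddle points: this step's own class, 46 steps: -91.5 kcal/mol, 16%; 120 steps of the kind a propargyl Claisen-type [3,3]-sigmatropic rearrangement to an allene: -24.9 kcal/mol, 38%; 632 steps of the kind an electrocyclic ring opening of a cyclobutenone to a vinylketene: -1.5 kcal/mol, 59%.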